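Start with what you can read straight off the drawing: `[CH:4]#[N+:9][S-:5].C1C[C:3](=[O:6])CCO1>>C1C[C:3]2(CCO1)[CH:4]=[N:9][S:5][O:6]2`. On the left you have a chain of three heavy atoms, carbon, nitrogen and sulfur in a row. C4 carries one hydrogen beside its triple bond to N9. N9 bears the formal plus charge, and S5, at the other end of the chain, bears the formal minus charge. Its partner is a six-membered ring with one ring oxygen. C3 is the carbonyl carbon of that ring and O6 is its carbonyl oxygen. C3 sits between two methylene groups, and each of them leads through a second methylene group to the ring oxygen.

Now read the right-hand side. Two new bonds form: C4-C3 joins the carbon end of the chain to the carbonyl carbon, and S5-O6 joins the sulfur end to the carbonyl oxygen. C3-O6 drops to a single bond, and C4-N9, triple on the left, is drawn double on the right. You can trace the new ring round: C3, C4, N9, S5, O6 and back to C3. Both methylene groups stay on C3, and C4 keeps its hydrogen. The drawn product holds two rings, one of five atoms and one of six, and they share one atom. The formal charges on N9 and S5 are gone on the right. The energies and the movement of the bonds have to come from the calculation.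

The step drawn here, read from left to right, is a 1,3-dipolar cycloaddition of a nitrile sulfide to a carbonyl group.

This way round is one of two ways in which these two partners could add; calculation alone does not settle which way such partners take in an experiment.

Two conventions for our walk along the path. What follows is electronic energy at B3LYP-D3(BJ)/def2-SVP in the gas phase, with each barrier counted from the complex of the two partners, wherever nothing else is named. Also, the bond orders are of Wiberg's kind, in the IAO basis.

Put your eye on the atom pairs C4 and C3, S5 and O6. The point at 1% of the stretch of the path in which the bonds change has an electronic energy at B3LYP-D3(BJ)/def2-SVP in the gas phase of 15.3 kcal/mol above the complex of the two partners, with 2.58 Å for C4-C3 (bond order 0.06), 2.79 Å for S5-O6 (0.04).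

Where does the transition state lie? The transition state lies at 40% of the stretch of the path in which the bonds change. And how high is it? The summit comes with a 24.1 kcal/mol barrier above the complex of the two partners, in electronic energy at B3LYP-D3(BJ)/def2-SVP in the gas phase. Beside it stands a 26.4 kcal/mol barrier above the complex of the two partners, in electronic energy at ωB97M-V/def2-TZVP//B3LYP-D3(BJ)/def2-SVP in the gas phase. How far have the bond changes come there? Judged by how far the bond changes have come at the transition state, 36% on average (under 40% early, over 60% late), the transition state is early; the per cent of the stretch says where it lies on the way, which is another measure. The path runs in one stage.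

Now go back to C4-C3 and S5-O6 on the far side of the summit. The point at 74% of the stretch of the path in which the bonds change has an electronic energy at B3LYP-D3(BJ)/def2-SVP in the gas phase of 13.2 kcal/mol above the complex of the two partners, with 1.57 Å for C4-C3 (bond order 0.88), 2.25 Å for S5-O6 (0.60).

The path goes on beyond the point at 74% of that stretch: the energy there is still 21.4 kcal/mol above the minimum at the product end of the path. The step has a reaction energy that comes to -8.2 kcal/mol between the minima at the two ends of the path, in electronic energy at B3LYP-D3(BJ)/def2-SVP in the gas phase. With the geometries unchanged, a better level, ωB97M-V/def2-TZVP, gives this step a reaction energy of -21.0 kcal/mol.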